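Where does the saddle point of this step lie, above the two separated molecules or below them? Let us build the answer from the structures, and begin with the drawing: `FC[C:4](CF)=[O+:5][O-:6].CC[OH:8]>>CC[O:8][C:4](CF)(CF)[O:5][OH:6]`. As drawn, from left to right, this step is an addition of the O-H bond of a single water or alcohol molecule across a carbonyl oxide, computed in the gas phase. To keep the two molecules apart by name, partner A is `[O-:6][O+:5]=[C:4](CF)CF`, which bears C4, O5 and O6, and partner B is `CC[OH:8]`, which bears O8 and H8.

Look at partner A. C4 carries two fluoromethyl groups and a double bond to O5; O5 bears a formal positive charge and is bonded to O6, which bears a formal negative charge. Now partner B: O8 carries an ethyl group and H8. What has to change? Compare the two sides atom by atom and you find two new bonds, C4-O8 and O6-H8, while O8-H8 breaks and C4-O5 drops to a single bond. So the oxygen of partner B ends up on C4, and its hydrogen ends up on O6.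

That leaves some questions for you. How far has each of these bonds come at the saddle point? Does the hydrogen travel on its own, or in the same motion as the rest? And what does it cost to bring the partners into that shape?

Take the geometry. The optimised structure has 1.98 Å for C4-O8 and 1.46 Å for O6-H8 and 1.07 Å for O8-H8 at the transition state. Now to how far each bond has come. By bond order is meant the Wiberg bond order in the IAO basis, by charge the IAO charge, at B3LYP-D3(BJ)/def2-SVP. For the new carbon-oxygen bond, C4-O8 stands at 36% of its change in bond order at the transition state. On the two sides of the hydrogen, O6-H8 stands at 23% of its change in bond order, and O8-H8 stands at 22% of its change in bond order. At the transition state, O6-H8 and O8-H8 are about equally far along, and along the path O6-H8 and O8-H8 change together. On average the three forming and breaking bonds stand at 27% of their change in bond order at the transition state, and this is an early transition state. How many stages are there? The path runs in one stage. What motion carries the system across? The saddle point has a single imaginary frequency of 373i cm-1, and of the stretching of the three forming and breaking bonds in the imaginary mode, O6-H8 makes up 61%.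

Now the question you began with. Unless the sentence names something else, read every energy as electronic energy at ωB97M-V/def2-TZVP on geometries from B3LYP-D3(BJ)/def2-SVP in the gas phase and every barrier as measured from the separated molecules. The calculation gives this step a barrier of -6.0 kcal/mol in electronic energy above the separated molecules at ωB97M-V/def2-TZVP//B3LYP-D3(BJ)/def2-SVP in the gas phase. Beside it stands a barrier of 6.0 kcal/mol in electronic energy above the complex of the two partners at ωB97M-V/def2-TZVP//B3LYP-D3(BJ)/def2-SVP in the gas phase. The separated molecules first bind to a complex that lies 12.0 kcal/mol below them; the saddle point lies above that complex and below the separated molecules: hence the minus sign.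

What does bending cost? Each partner has to leave its relaxed shape to reach the saddle point. The electronic distortion energy of partner B at B3LYP-D3(BJ)/def2-SVP in the gas phase, 5.7 kcal/mol, is smaller than that of partner A, 17.0 kcal/mol. What comes back from the contact between them? The computed answer is an electronic interaction energy of -32.6 kcal/mol between the two distorted partners at the transition state at B3LYP-D3(BJ)/def2-SVP in the gas phase.

Which partner gives electrons? There are two ways to pair the frontier orbitals, and the gap from the HOMO of partner A to the LUMO of partner B at B3LYP-D3(BJ)/def2-SVP, 8.0 eV, is larger than the gap from the HOMO of partner B to the LUMO of partner A at B3LYP-D3(BJ)/def2-SVP, 5.0 eV. Now watch the oxygen of partner B, with -0.58 e on O8 at the reactant end of the path and -0.47 e on O8 at the transition state.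

Where does the step end, then? Partners A and B have become the single product, and the calculation closes with a -50.8 kcal/mol reaction energy in electronic energy between the separate, relaxed molecules of the two sides at ωB97M-V/def2-TZVP//B3LYP-D3(BJ)/def2-SVP in the gas phase.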